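`C1CCCC(C1)c1nc2c(cc(N3CCCC3)[c:1]([NH:5][C:6](=[O:3])[CH:4]3CC3)[cH:2]2)[nH]1`

The moving part is the C6-N5 bond, which joins a cyclopropyl carbonyl group to the benzene ring of a benzimidazole bearing a cyclohexyl group. `C1CCCC(C1)c1nc2c(cc(N3CCCC3)[c:1]([NH:5][C:6](=[O:3])[CH:4]3CC3)[cH:2]2)[nH]1` The motion is a turn around the bond from carbon to nitrogen in an N-aryl amide. A pyrrolidine sits on the ring carbon beside C1, and C2 lies on the other side. The side of O3 is held by C1 in the form it leaves and by H5 in the form it reaches. The origin of coordinates and energies is OrbMol v2, a neural network potential.

The forecaster read the start as the ordinary trans secondary amide, with the ring able to lie nearly flat against the carbonyl, the hydrogen on C2 touching O3 in a mild attractive contact, and H5 leaning toward the pyrrolidine nitrogen in a weak hydrogen bond. The forecaster took the end for the cis amide, where the aryl group faces the cyclopropyl across the axis, and judged that this crowding would twist the ring out of the amide plane, at the cost of the contact with O3 and some aryl conjugation. In the forecaster's view the neighbouring pyrrolidine made that twist harder to accommodate, although the hydrogen bond could partly survive with H5 still on N5, and the end was placed somewhat further above the start than for a plain anilide. For the barrier the forecaster reasoned that donation from the nitrogen lone pair into the carbonyl had to be broken, and that the aryl group and the cyclopropyl both already weakened the partial double bond. Against this the forecaster weighed an electron-rich ring that competed less for the lone pair, a hydrogen bond strained at the saddle, and, mistakenly, a gas phase offering no polar surroundings to stabilise the ground state, a lack that in fact lowers an amide's rotation barrier. At the saddle the forecaster pictured C6-N5 losing its double-bond character and stretching to near a single bond.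

Gas-phase electronic energy is meant, counted from the starting minimum, save where noted. The calculation found a 16.2 kcal/mol barrier in electronic energy. The path was followed from a single starting conformer. For the barrier in electronic energy the forecast stood at 16.0 kcal/mol, 0.2 kcal/mol too low. The step carries a free energy barrier of 16.0 kcal/mol at 298 K (Grimme's treatment of low modes). The step ends 4.7 kcal/mol above its start in electronic energy. The forecast of 4.0 kcal/mol for the end minus the start in electronic energy came out 0.7 kcal/mol too low. The potential stands in for ωB97M-V in def2-TZVPD. C6-N5 reads 1.44 Å at the saddle point, against 1.36 Å in the form it leaves and 1.37 Å in the form it reaches. The guess for the axis at the saddle point, 1.43 Å, turned out 0.01 Å too short. The angle sum at N5 goes from 360° in the form it leaves to about 335° at the saddle and to 358° in the form it reaches. The dihedral angle O3-C6-N5-H5 runs from about 180° in the form it leaves to 62° in the transition structure and to about 15° in the form it reaches. At the transition state C1 and H5 straddle the carbonyl plane and lean toward O3. N5-C1 turns as well on the way. The tilt about N5-C1, counted from flat, reads about 60° at the transition state, against about 15° in the form it leaves and about 45° in the form it reaches. Only one of the two ways over the top was followed.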